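In `O=[CH:9][CH2:4][CH:8]1CC1>>C1C[C:8]1=[CH2:4].O=[CH2:9]`, the bond to be made is C9-H8 and the bonds to be broken are C8-H8 and C9-C4. The bonds that change in this step: a carbon-hydrogen bond forms, a carbon-carbon bond breaks, a carbon-hydrogen bond breaks and a carbon-carbon single bond becomes a double bond; the members of its class, steps that start from one molecule, drawn from two public data sets and recomputed here, share this pattern. In the steps of one class the same bonds change and the same ones share an atom; the members have at most 10 non-hydrogen atoms. The reactant `O=[CH:9][CH2:4][CH:8]1CC1` is cyclopropylacetaldehyde, an aldehyde with one methylene carbon between the carbonyl group and a three-membered ring. C9 is the carbonyl carbon: it bears the oxygen through a double bond, one hydrogen, and C4. C4 is that methylene carbon, with two hydrogens, and it links C9 to C8. C8 is a ring carbon; beside C4 and its two ring neighbours it carries H8, the one hydrogen that changes its partner. The other two ring carbons are methylene groups. In the same step H8 passes from C8 to C9 and C9-C4 breaks. At the saddle point C9, C4, C8 and H8 form a ring of four atoms. Two molecules come out of the one reactant. One is formaldehyde, `[CH2:9]=O`, whose carbon C9 now bears the former H8 next to its own hydrogen and the oxygen. The other is methylenecyclopropane, `[CH2:4]=[C:8]1CC1`: C4-C8 rises to a double bond, which leaves C4 as a terminal methylene end and C8 as a ring carbon with no hydrogen. The geometries come from B3LYP-D3(BJ)/def2-SVP; the barriers, electronic energies in the gas phase, count from the minimum at the reactant end of the path. This step's barrier reads 84.2 kcal/mol at B3LYP-D3(BJ)/def2-SVP and 86.4 kcal/mol at ωB97M-V/def2-TZVP, a move by +2.2 kcal/mol. For that change the class's median is +2.7 kcal/mol over 309 steps computed alike; eight of ten lie between +0.1 kcal/mol and +5.4 kcal/mol; this step lies inside that span. For a next step of this class computed alike, add the class's median to its barrier at B3LYP-D3(BJ)/def2-SVP and allow 2.7 kcal/mol either way for the barrier at ωB97M-V/def2-TZVP: it held in eight of ten or more of these steps. Left as it stands, this step's 84.2 kcal/mol at B3LYP-D3(BJ)/def2-SVP lies 2.2 kcal/mol from its barrier at ωB97M-V/def2-TZVP; the class's median added gives a sum of 86.9 kcal/mol, 0.5 kcal/mol away: within the allowance. This step is one of the 309 steps counted.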